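Bonds to track in `N#Cc1ccc(-c2ccc([C:8]3=[CH:7][C:1](=[O:9])[C:10](=[O:2])[O:3]3)cc2)cc1>>N#Cc1ccc(-c2ccc([C:8]([CH:7]=[C:1]=[O:9])=[O:3])cc2)cc1.[C-:10]#[O+:2]`: O3-C10 breaks, C10-C1 breaks, and no new bond forms between atoms that were apart. As drawn, from left to right, this step is a loss of carbon monoxide from a furan-2,3-dione to an alpha-oxoketene.

Reading the drawing: O3, C8, C7, C1 and C10 make up a five-membered ring, and C10 carries O2. Cut the two bonds and C10 leaves with O2 as carbon monoxide, and the ring is open. On the product side O3-C8 rises to a double bond, C10-O2 rises to a triple bond, C1-C7 gains double-bond character, and C7-C8 drops to a single bond. The two benzene rings on C8 and the cyano group stay as drawn.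

The saddle point and the minima on both sides were optimised at B3LYP-D3(BJ)/def2-SVP, and every other level here is a single point on those geometries. Open questions for later me: how high is the saddle point, what does the whole step cost, and how far do those numbers differ from level to level?

What follows is electronic energy at B3LYP-D3(BJ)/def2-SVP in the gas phase wherever nothing else is named, with each barrier counted from the reactant at its lowest located minimum.

Shifts come ahead of barriers in these notes, with the geometry's own level as the reference each time. Start with the change of basis set alone: set against B3LYP-D3(BJ)/def2-SVP, B3LYP-D3(BJ)/def2-TZVP//B3LYP-D3(BJ)/def2-SVP lowers the barrier, counted from the reactant at its lowest located minimum, by 3.1 kcal/mol, both in electronic energy in the gas phase. Next, a change of functional and basis set at once: set against B3LYP-D3(BJ)/def2-SVP, M06-2X/6-31G(d)//B3LYP-D3(BJ)/def2-SVP raises the barrier, counted from the reactant at its lowest located minimum, by 2.5 kcal/mol, both in electronic energy in the gas phase. Same new functional, another basis set: set against B3LYP-D3(BJ)/def2-SVP, M06-2X/6-311+G(d,p)//B3LYP-D3(BJ)/def2-SVP moves the barrier, counted from the reactant at its lowest located minimum, by 0.1 kcal/mol, which counts as about the same, both in electronic energy in the gas phase. One level remains: set against B3LYP-D3(BJ)/def2-SVP, ωB97X-D/def2-TZVP//B3LYP-D3(BJ)/def2-SVP raises the barrier, counted from the reactant at its lowest located minimum, by 1.5 kcal/mol, both in electronic energy in the gas phase.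

Now the barriers themselves, in the same order. The reference level comes to a barrier of 28.2 kcal/mol in electronic energy above the reactant at its lowest located minimum at B3LYP-D3(BJ)/def2-SVP in the gas phase. With the basis set changed, the calculation has a barrier of 25.1 kcal/mol in electronic energy above the reactant at its lowest located minimum at B3LYP-D3(BJ)/def2-TZVP//B3LYP-D3(BJ)/def2-SVP in the gas phase. The next single point carries a barrier of 30.7 kcal/mol in electronic energy above the reactant at its lowest located minimum at M06-2X/6-31G(d)//B3LYP-D3(BJ)/def2-SVP in the gas phase. Its partner in the other basis set carries a barrier of 28.1 kcal/mol in electronic energy above the reactant at its lowest located minimum at M06-2X/6-311+G(d,p)//B3LYP-D3(BJ)/def2-SVP in the gas phase. The remaining level carries a barrier of 29.7 kcal/mol in electronic energy above the reactant at its lowest located minimum at ωB97X-D/def2-TZVP//B3LYP-D3(BJ)/def2-SVP in the gas phase.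

Then the cost of the whole step, with carbon monoxide gone as its own molecule, again in the same order. The reference level gives a 22.2 kcal/mol reaction energy in electronic energy between the separate, relaxed molecules of the two sides at B3LYP-D3(BJ)/def2-SVP in the gas phase. The changed basis set gives a 15.7 kcal/mol reaction energy in electronic energy between the separate, relaxed molecules of the two sides at B3LYP-D3(BJ)/def2-TZVP//B3LYP-D3(BJ)/def2-SVP in the gas phase. The next single point gives a 19.9 kcal/mol reaction energy in electronic energy between the separate, relaxed molecules of the two sides at M06-2X/6-31G(d)//B3LYP-D3(BJ)/def2-SVP in the gas phase. Its partner gives a 13.6 kcal/mol reaction energy in electronic energy between the separate, relaxed molecules of the two sides at M06-2X/6-311+G(d,p)//B3LYP-D3(BJ)/def2-SVP in the gas phase. The remaining level gives a 16.2 kcal/mol reaction energy in electronic energy between the separate, relaxed molecules of the two sides at ωB97X-D/def2-TZVP//B3LYP-D3(BJ)/def2-SVP in the gas phase.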